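Question: for the rearrangement `OC[C:2]#[C:7][CH2:1][O:5][CH:8]=[CH2:6]>>OC[C:2]([CH2:6][CH:8]=[O:5])=[C:7]=[CH2:1]`, what does a reader of the bare structures foresee for the barrier, for the lengths of the two reacting bonds and for the position of the transition state, and what does the calculation return for each item?

On seeing the structures, the forecaster pictured a single cyclic passage without an intermediate. The drawn formulas set the frame. The reactant `[CH2:6]=[CH:8][O:5][CH2:1][C:7]#[C:2]CO` carries a vinyl group on O5 and, on the other side of O5, the methylene carbon C1, which is joined to the alkyne carbon C7. The other alkyne carbon, C2, bears the hydroxymethyl group. In the product `[CH2:1]=[C:7]=[C:2](CO)[CH2:6][CH:8]=[O:5]` the vinyl terminus C6 is attached to C2, and C1 is no longer attached to O5. One bond forms, C6-C2, and one bond breaks, O5-C1. Around them, C8-O5 rises to a double bond and C6-C8 drops to a single bond, which leaves an aldehyde. C1-C7 rises to a double bond and C7-C2 drops to a double bond, which leaves an allene. The reacting atoms C1, C7, C2, C6, C8 and O5 form a ring of six atoms at the transition state.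

The forecaster reasoned that turning the vinyl ether into a carbonyl group gives the step a strong driving force. From this it inferred that the new carbon-carbon bond would still be long at the saddle point, and that the carbon-oxygen bond would be stretched only in part. The forecaster thought that the linear alkyne carbon C2 should make the ring harder to close than in a case with an alkene in its place, so the barrier should go up somewhat. The hydroxymethyl group on C2 was expected to shift things only slightly. The forecaster argued that the vinyl group has no substituent that could bring the barrier down strongly. The forecaster assumed that cleavage and formation would be about equally advanced, and it judged that the ring would be neither very tight nor very open. On the position of the saddle point the forecaster concluded that it should be central.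

Now the calculation, beginning with the geometry of the ring. The optimised saddle point has a single imaginary frequency of 520i cm-1, and the path runs in one stage. The new bond comes first in the list of lengths: the structure shows a C6-C2 distance of 2.13 Å at the transition state, against a C6-C2 distance of 1.52 Å at the product end of the path. The blind forecast of 2.30 Å for C6-C2 at the transition state is 0.17 Å longer than the calculated value. The bond from the ether oxygen to the methylene carbon starts with an O5-C1 distance of 1.42 Å at the reactant end of the path and reaches an O5-C1 distance of 1.74 Å at the transition state. For this length, the forecast of 1.95 Å for O5-C1 is 0.21 Å longer than the calculated value.

The motion along the imaginary mode is shared between the two bonds: C6-C2 makes up 45% of the stretching of the two forming and breaking bonds in the imaginary mode, and O5-C1 makes up 55% of the stretching of the two forming and breaking bonds in the imaginary mode.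

The height of the saddle point is the next item. A word on conventions: the level is M06-2X/def2-TZVP//B3LYP-D3(BJ)/def2-SVP in the gas phase and the energies are given in free energy (harmonic, 1 M), unless something else is named; a barrier is counted from the reactant at its lowest located minimum. The step as a whole comes with a reaction energy of -20.2 kcal/mol in free energy (harmonic, 1 M) between the separate, relaxed molecules of the two sides at M06-2X/def2-TZVP//B3LYP-D3(BJ)/def2-SVP in the gas phase. The climb from the reactant to the six-membered ring comes out as a barrier of 32.1 kcal/mol in free energy (harmonic, 1 M) above the reactant at its lowest located minimum at M06-2X/def2-TZVP//B3LYP-D3(BJ)/def2-SVP in the gas phase. As to that height, the blind forecast of 30.0 kcal/mol for the barrier in free energy (harmonic, 1 M) above the reactant at its lowest located minimum at M06-2X/def2-TZVP//B3LYP-D3(BJ)/def2-SVP in the gas phase lies 2.1 kcal/mol under the calculated value.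

What remains is how far the bonds have come at the saddle point. For the quantities used here, the charges are IAO charges and the bond orders are of Wiberg's kind, in the IAO basis, at B3LYP-D3(BJ)/def2-SVP. The two bonds that form and break appear as C6-C2 with a bond order of 0.36 at the transition state and O5-C1 with a bond order of 0.57. Of the four bonds that only change their order, the oxygen side of the ring has C8-O5 with a bond order of 1.33 and C6-C8 with a bond order of 1.51. The carbon side of the ring has C1-C7 with a bond order of 1.34 and C7-C2 with a bond order of 2.34. Expressed as progress, C6-C2 has made 36% of its change in bond order, and O5-C1 has made 40% of its change in bond order. In the comparison of the two, O5-C1 and C6-C2 are about equally far along at the transition state, and the six changes come with a synchronicity of 0.95 at the transition state. On average the two forming and breaking bonds stand at 38% of their change in bond order at the transition state. On where the saddle point lies along the path, the blind forecast that the transition state would be central does not hold: this is an early transition state.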